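How far apart do the barriers of this step lie in two kinds of calculation on one set of geometries, how does the step stand among its class, and what is to be allowed for on a next step of that class? In `C=[C:1]([NH2:6])[N:2](C)[C:8]#N>>C=[C:1]=[N:2]C.N#[C:8][NH2:6]` the bond to be made is N6-C8, and the bonds to be broken are N2-C8 and C1-N6. In this step a carbon-nitrogen bond forms, two carbon-nitrogen bonds break and a carbon-nitrogen single bond becomes a double bond; the steps of its class, steps that start from one molecule, taken from a public data set and computed anew, all share this pattern of bonds between the same elements. The class takes in which changing bonds share an atom and leaves out all else in a structure; in size the members go up to 10 non-hydrogen atoms. The reactant `C=[C:1]([NH2:6])[N:2](C)[C:8]#N` is a single open-chain molecule. A double bond ties its C1 to a terminal methylene carbon, and single bonds tie C1 to N6 and to N2. N6 is an amino group with two hydrogens. N2 bears a methyl group and the cyano group, whose carbon is C8. The atoms N6, C1, N2 and C8 lie in a row of three bonds, with N6 and C8 at its ends. At the saddle point these reacting atoms form a ring of four atoms. New in `C=[C:1]=[N:2]C` is the N2-C1 double bond, which leaves C1 with a double bond on each side and N2 with C1 and its methyl group; new in `N#[C:8][NH2:6]` is the N6-C8 bond, which gives the cyano carbon C8 the amino group. Both barriers are electronic energies in the gas phase, counted from the minimum at the reactant end of the path, on geometries from B3LYP-D3(BJ)/def2-SVP. 68.4 kcal/mol at B3LYP/def2-SVP, 68.7 kcal/mol at B3LYP-D3(BJ)/def2-SVP: this step's barrier moves by +0.3 kcal/mol between the two. Eight of ten of the 162 steps of its class computed alike show a move between -1.6 kcal/mol and +0.2 kcal/mol, with a median of -0.7 kcal/mol: this step lies over the upper end of that span. A median move of -0.7 kcal/mol is less than the scatter around it: the allowance counts for more than the median; the barrier at B3LYP-D3(BJ)/def2-SVP of a next step computed alike is estimated by its barrier at B3LYP/def2-SVP with the class's median added, give or take 0.9 kcal/mol: in the class itself that held for eight of ten or more of the steps. With nothing added this step's barriers at B3LYP/def2-SVP and at B3LYP-D3(BJ)/def2-SVP lie 0.3 kcal/mol apart; once the median is added the distance is 1.0 kcal/mol (the sum: 67.7 kcal/mol): outside the allowance; for this one step adding the median widens the miss. This step is itself among the 162 steps counted.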